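`[H]/[C-:9]=C(\C)[N+:1]([C:7](=C)C)=[CH2:5]`

The bonds to name are C7-C9, which has to be made, and C7-N1, which has to be broken, in the reaction `[H]/[C-:9]=C(\C)[N+:1]([C:7](=C)C)=[CH2:5]>>C=[C:7](C)/[CH:9]=C(/C)[N:1]=[CH2:5]`. A carbon-carbon bond forms and a carbon-nitrogen bond breaks: this step and the other members of its class, steps that start from one molecule, taken from a public data set and computed anew, share this pattern of bonds. Membership goes by the changing bonds and by which of them share an atom, not by what else the molecule bears; the largest member has 10 non-hydrogen atoms.

What is the reactant? It is one neutral molecule, an open chain as drawn, with two formal charges: a negative one on C9 and a positive one on N1.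

What stands around C9? This carbon carries one hydrogen and a double bond to an unlabelled carbon. That unlabelled carbon also bears a methyl group and N1, so C9 and N1 are both attached to the same carbon atom.

What stands around N1? It has three neighbours: the unlabelled carbon by a single bond, C7 by a single bond, and C5, a methylene end, by a double bond.

What does C7 bear? It carries a methyl group and a double bond to a terminal methylene group, and its remaining bond runs to N1.

Which change connects the two sides? In the same step, C7-N1 breaks and C7-C9 forms. C7 exchanges N1 for C9 as its partner, and its methyl and methylene groups stay on it.

What is new in the product? Neither N1 nor C9 has a formal charge any more. N1 bears two neighbours, C9 bears C7 beside its hydrogen and its double bond, and C7 bears C9 in place of N1.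

The two barriers told here count from the minimum at the reactant end of the path; in this class one molecule passes through the saddle point; all at B3LYP-D3(BJ)/def2-SVP, geometries and harmonic frequencies too, as an ideal gas at 298.15 K and 1 atm. Three terms lead from the electronic barrier to the free energy of activation: zero-point energy, thermal enthalpy, and minus the temperature times the entropy, each as a change. This step's barrier goes from 11.1 kcal/mol in electronic energy to 9.7 kcal/mol in free energy: by -1.4 kcal/mol. Among 135 steps of this class the correction runs from -3.1 kcal/mol to -0.2 kcal/mol in four cases of five, with -1.6 kcal/mol as its median; the step told here lies inside that range. An estimate for a further step of the class: its electronic barrier with 1.6 kcal/mol taken off, give or take 1.5 kcal/mol; at least four counted steps in five bear that out. On this step the rule predicts 9.5 kcal/mol, the calculation finds 9.7 kcal/mol, 0.2 kcal/mol away, inside the margin.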